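Begin at the reactant end of the path, before any bond has started to change. What do you have in front of you? One molecule, `COc1ccc(N2CC=CC2)cc1`, and here is the whole step with its reacting atoms labelled: `COc1ccc(N2[CH2:9][CH:8]=[CH:2][CH2:3]2)cc1>>COc1ccc(-n2[cH:9][cH:8][cH:2][cH:3]2)cc1.[H][H]`. As drawn, from left to right, this step is a loss of dihydrogen from a five-membered ring (a 1,4-elimination across the ring).

Now read the reactant with me, atom by atom. It holds a five-membered ring of one nitrogen and four carbons, a dihydropyrrole. Where are the reacting hydrogens? Two methylene carbons flank the ring nitrogen, C9 on one side and C3 on the other. Each of them carries two hydrogens, and one on each reacts: call these H9 on C9 and H3 on C3. Next along the ring come C8, bonded to C9, and C2, bonded to C3. These two are joined by the ring's one carbon-carbon double bond, and each carries a single hydrogen.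

What else stands on or next to the reacting atoms? The ring nitrogen is the neighbour of both C9 and C3, and it bears an aryl group: a phenyl ring with a methoxy group para to the nitrogen. The four ring carbons carry hydrogen and nothing else.

What lies at the other end of the path? Two molecules. One is `COc1ccc(-n2cccc2)cc1`, a pyrrole with the same aryl group on its nitrogen. The other is `[H][H]`, dihydrogen.

Which bonds have to change to get there? Two bonds break: H9-C9 and C3-H3. One bond forms: H9-H3, and that new bond joins the two named hydrogens into the departing molecule. The remaining three bonds stay in place and change their order. C9-C8 rises to a double bond. C2-C3 rises to a double bond. C8-C2 drops to a single bond. So the ring's one double bond in the middle of the carbon chain gives way to two double bonds at its ends. C9 and C3 each keep one hydrogen, and the ring nitrogen keeps its three bonds. The methoxy-bearing phenyl ring is the same at both ends of the step.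

At B3LYP-D3(BJ)/def2-SVP in the gas phase: electronic energies, counted from the minimum at the reactant end of the path; a bond's progress is the share made of its change in Wiberg bond order between the path's two ends. This step's barrier is 52.4 kcal/mol and its reaction energy +7.3 kcal/mol. At the saddle point H9-H3 measures 1.12 Å (bond order 0.39), H9-C9 measures 1.49 Å (bond order 0.49) and C3-H3 measures 1.50 Å (bond order 0.48). 45%: so far, on the mean, the three forming and breaking bonds have come at the saddle point; over 159 steps of the class, computed alike, the median is 47%, and the middle eight tenths run from 45% to 55%: this step lies at the lower edge of that span, within a point of its end. Up to a reaction energy of +9.0 kcal/mol, their median, these steps make up the less uphill half, with saddle points at a median of 45%; the other half at 48%: in this class the bonds have come less far at the saddle points of the less uphill steps; this step is of the less uphill half. Its class beside two others computed alike, in the order of their median reaction energies; each gives that median and the median of how far the bonds have come at the saddle points: 123 steps of the kind a 1,3-dipolar cycloaddition of an azomethine imine to an alkene: -37.4 kcal/mol, 31%; 210 steps of the kind an electrocyclic ring opening of a cyclobutene: -9.5 kcal/mol, 45%; this step's own class, 159 steps: +9.0 kcal/mol, 47%. Within 8 points of the median of this step's class: there lie eight of ten or more of its steps, and so much a next step of the class has to allow for; less far the less uphill that next step is.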